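The structures as drawn come first: `C/[N:9]=[C:8](\C)[O:7][C:2](=O)c1c(F)c(F)c(F)c(F)c1F>>C[N:9]([C:8](C)=[O:7])[C:2](=O)c1c(F)c(F)c(F)c(F)c1F`.

As drawn, from left to right, this step is a Mumm rearrangement.

Which groups sit on the reacting atoms of the reactant? N9 carries a methyl group and stands in a double bond to C8. C8 carries a second methyl group and a single bond to O7. O7 bridges C8 and C2. C2 is a carbonyl carbon: besides O7 it bears its own doubly bonded oxygen and a pentafluorophenyl ring. Five fluorine atoms occupy the remaining ring positions, so the ring carries no hydrogen.

Does a second molecule take part? The step as drawn has one reactant and one product, and the two are isomers. Neither structure carries a formal charge.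

Which atoms carry the change, and which stand aside? The change lies on four atoms: C2, O7, C8 and N9. The methyl groups, the carbonyl oxygen on C2 and the fluorinated ring keep their bonds from one side of the arrow to the other.

Which bonds are made and which are lost? N9-C2 forms and O7-C2 breaks, in the same step. C8-O7 rises to a double bond, and C8-N9 drops to a single bond.

What is new in the product? N9 now has three single bonds to carbon: to its methyl group, to C8 of an acetyl group, and to C2 of a pentafluorobenzoyl group. Two carbonyl groups thus share one nitrogen, and O7, the bridge of the reactant, is now the oxygen of the acetyl group.

Barriers from the reactant at its lowest located minimum, in electronic energy, in the gas phase, on geometries optimised at B3LYP-D3(BJ)/def2-SVP.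

From M06-2X/def2-TZVP to ωB97M-V/def2-TZVP this step's barrier goes from 20.8 kcal/mol to 18.5 kcal/mol: by -2.3 kcal/mol. That move has a median of -2.5 kcal/mol in its class (52 steps computed alike) and runs from -2.9 kcal/mol to -2.1 kcal/mol in eight of ten: this step lies inside that span. In eight of ten or more of these steps the class's median, added to the barrier at M06-2X/def2-TZVP, gave the barrier at ωB97M-V/def2-TZVP to within 0.4 kcal/mol: on a next step of the class computed alike allow for that much. For this step too the sum came within the allowance: 18.3 kcal/mol, 0.2 kcal/mol from its barrier at ωB97M-V/def2-TZVP; without the median added the miss is 2.3 kcal/mol; this step is one of the 52 steps counted.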